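Student: Which bonds change in `CO/[C:8](=[N:3]\C)[N-:9][N+:5]#[C:6]C1CCCC1>>CO[c:8]1[n:3](C)[c:6](C2CCCC2)[n:5][n:9]1`, and how high is the barrier of this step?

Tutor: Start with the groups on the reacting atoms of `CO/[C:8](=[N:3]\C)[N-:9][N+:5]#[C:6]C1CCCC1`. N3 carries a methyl group and is double-bonded to C8, which carries a methoxy group. C6 carries a cyclopentyl ring and is triple-bonded to N5. N9 links C8 to N5; N9 bears the formal negative charge and N5 the formal positive charge. The step drawn here, read from left to right, is a ring closure of an N-imidoyl nitrile imine to a 4H-1,2,4-triazole.

The open chain runs C6, N5, N9, C8, N3, and its two ends are the atoms that join. The bond drawn as new is C6-N3, which forms between the cyclopentyl-bearing carbon and the methyl-bearing nitrogen. C6-N5 drops from a triple to a double bond. C8-N3 drops to a single bond. N9-C8 rises to a double bond. In the product `CO[c:8]1[n:9][n:5][c:6](C2CCCC2)[n:3]1C`, C6-N3 closes a five-membered ring of C8, N3, C6, N5 and N9, and the formal charges on N9 and N5 are gone. N3 now bears three single bonds, to its methyl group, C6 and C8.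

The two barriers told here count from the reactant at its lowest located minimum; in this class one molecule passes through the saddle point; all at B3LYP-D3(BJ)/def2-SVP in the gas phase, the geometries and harmonic frequencies too. No vibration is ever at rest; what all of them keep at absolute zero is the zero-point energy, and its change enters the barrier. A correction of -0.5 kcal/mol leads from this step's barrier of 6.0 kcal/mol in electronic energy to 5.5 kcal/mol with zero-point energy. 65 of this class's steps give a median correction of -0.5 kcal/mol; their middle four fifths span -0.6 kcal/mol to -0.4 kcal/mol; the step told here lies inside that range. Once 0.5 kcal/mol was taken off, the electronic barrier came within the margin, 0.1 kcal/mol, of the barrier with zero-point energy in at least four of five counted steps; estimate a further step likewise. On this step the rule predicts 5.5 kcal/mol, the calculation finds 5.5 kcal/mol, 0.0 kcal/mol away, inside the margin.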